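`[Cl:7][C:5][Cl:9].CC[C:3]#[CH:8]`

Two chlorine atoms, Cl7 and Cl9, sit on C5, an ethyl group sits on C3, and a hydrogen atom sits on C8 in the step `[Cl:7][C:5][Cl:9].CC[C:3]#[CH:8]>>CC[C:3]1=[CH:8][C@:5]1([Cl:7])[Cl:9]`. The step drawn here, read from left to right, is an addition of a singlet carbene to an alkyne (a cyclopropene forms).

What is each molecule? The species `[Cl:7][C:5][Cl:9]` is dichlorocarbene. Its carbon, C5, carries the two chlorine atoms and nothing else, so it has two bonds as drawn and carries no formal charge. The species `[CH:8]#[C:3]CC` is a terminal alkyne. A triple bond joins C3 and C8, and the ethyl group runs from C3 through a methylene carbon to a methyl end. The two alkyne carbons differ as drawn: C3 bears a carbon group and C8 bears a hydrogen atom.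

Which bonds change? Two bonds form, and both of them meet at the carbene carbon: C5-C8 forms, and C5-C3 forms. C8-C3, a triple bond in the alkyne, is a double bond in the product. No bond breaks as drawn, and every atom of both molecules stays in the one product molecule.

What is new in the product, `CC[C:3]1=[CH:8][C:5]1([Cl:7])[Cl:9]`? It holds a three-membered ring made up of three carbon atoms. Those atoms are C3, C8 and C5. C5 now has four bonds, two to the ring carbons and two to Cl7 and Cl9. C3 bears the ethyl group, and C8 bears its hydrogen atom.

Barriers from the complex of the two partners, in electronic energy, in the gas phase, on geometries optimised at B3LYP-D3(BJ)/def2-SVP. The two molecules first bind to a complex that lies 5.1 kcal/mol below them at B3LYP-D3(BJ)/def2-SVP; the saddle point lies above that complex and 1.8 kcal/mol below the separated molecules: hence the barriers here count from the complex. Keep basis-set superposition in mind: with a double-zeta basis, partners that sit close use each other's basis functions, so the complex and the saddle point both come out a few kcal/mol too low relative to the separated molecules.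

+0.5 kcal/mol: by so much this step's barrier moves from B3LYP-D3(BJ)/def2-SVP, 3.3 kcal/mol, to B3LYP-D3(BJ)/def2-TZVP, 3.8 kcal/mol. In its class, 111 steps computed alike, the same change comes to +0.6 kcal/mol in the median and to between 0.0 kcal/mol and +1.1 kcal/mol in eight of ten: this step lies inside that span. A next step of this class computed alike: its barrier at B3LYP-D3(BJ)/def2-SVP plus the class's median, give or take 0.6 kcal/mol, is what to expect at B3LYP-D3(BJ)/def2-TZVP: it held in eight of ten or more of these steps. For this step the sum is 3.9 kcal/mol and the barrier at B3LYP-D3(BJ)/def2-TZVP 3.8 kcal/mol: 0.1 kcal/mol apart, within the allowance; with nothing added the two barriers lie 0.5 kcal/mol apart; this step is one of the 111 steps counted.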